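Which bonds have to change in `Fc1cc(F)cc([C:3](=[O:6])[CH2:5][B:1]2OCCCO2)c1>>Fc1cc(F)cc([C:3]([O:6][B:1]2OCCCO2)=[CH2:5])c1`? B1-O6 has to form and B1-C5 has to break. Look at the left side: B1 sits on C5, C5 is joined to C3, and C3 carries O6 in a double bond. Now the right side: B1 sits on O6, and C5 stands as a methylene end on C3. What happens to the two bonds in between? C5-C3 rises to a double bond, and C3-O6 drops to a single bond. You can also see that the difluorophenyl ring stays on C3 on both sides of the arrow, and the ring with the two oxygens stays on boron. As drawn, from left to right, this step is a 1,3-shift of boron from carbon to oxygen in an alpha-boryl ketone.

Where do the geometries come from? The saddle point and the minima on both sides were optimised at B3LYP-D3(BJ)/def2-SVP, and every other level in this case is a single point on those geometries. Three questions are open for you. How high is the barrier at each level? How far does it differ from level to level? And what about the reaction energy? For everything below, the setting, unless another is named: electronic energy, B3LYP-D3(BJ)/def2-SVP, the gas phase, with a barrier measured from the reactant at its lowest located minimum.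

We take the differences now and the barriers themselves afterwards. Start with the dispersion term: what does it do? At B3LYP-D3(BJ)/def2-SVP, in electronic energy, the D3(BJ) dispersion term raises the barrier, counted from the reactant at its lowest located minimum, by 1.7 kcal/mol. What does another basis set do, with the dispersion term kept? From B3LYP-D3(BJ)/def2-SVP to B3LYP-D3(BJ)/6-31G(d)//B3LYP-D3(BJ)/def2-SVP the barrier, counted from the reactant at its lowest located minimum, moves by 0.7 kcal/mol: the two values count as about the same; both barriers are in electronic energy in the gas phase. And the next level in the line? From B3LYP-D3(BJ)/def2-SVP to M06-2X/6-311+G(d,p)//B3LYP-D3(BJ)/def2-SVP the barrier, counted from the reactant at its lowest located minimum, moves by 0.1 kcal/mol: the two values count as about the same; both barriers are in electronic energy in the gas phase. And the last level, with the same functional as the one before and another basis set? From B3LYP-D3(BJ)/def2-SVP to M06-2X/def2-TZVP//B3LYP-D3(BJ)/def2-SVP the barrier, counted from the reactant at its lowest located minimum, falls by 1.9 kcal/mol; both barriers are in electronic energy in the gas phase.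

Now you can have the barriers themselves, in the same order. With the saddle point and the minima on both sides kept as optimised at B3LYP-D3(BJ)/def2-SVP, the barrier in electronic energy above the reactant at its lowest located minimum in the gas phase comes to 28.7 kcal/mol at B3LYP-D3(BJ)/def2-SVP, 27.0 kcal/mol at B3LYP/def2-SVP, 29.4 kcal/mol at B3LYP-D3(BJ)/6-31G(d), 28.6 kcal/mol at M06-2X/6-311+G(d,p) and 26.8 kcal/mol at M06-2X/def2-TZVP.

Now the other end of the path: where does the product lie against the reactant? The step carries a -10.0 kcal/mol reaction energy between the reactant and the product, each at its lowest located minimum, in electronic energy at B3LYP-D3(BJ)/def2-SVP in the gas phase. Going on in the same order, you have a -10.4 kcal/mol reaction energy between the reactant and the product, each at its lowest located minimum, in electronic energy at B3LYP/def2-SVP//B3LYP-D3(BJ)/def2-SVP in the gas phase. Then you meet a -8.9 kcal/mol reaction energy between the reactant and the product, each at its lowest located minimum, in electronic energy at B3LYP-D3(BJ)/6-31G(d)//B3LYP-D3(BJ)/def2-SVP in the gas phase. Next stands a -10.8 kcal/mol reaction energy between the reactant and the product, each at its lowest located minimum, in electronic energy at M06-2X/6-311+G(d,p)//B3LYP-D3(BJ)/def2-SVP in the gas phase. Last in the line comes a -13.2 kcal/mol reaction energy between the reactant and the product, each at its lowest located minimum, in electronic energy at M06-2X/def2-TZVP//B3LYP-D3(BJ)/def2-SVP in the gas phase.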